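Which groups sit on the reacting atoms and on their neighbours? The reaction as drawn is `COC[CH2:4][OH:8].CC(C)[CH:7]=[O:3]>>COC[CH:4]=[O:8].CC(C)[CH2:7][OH:3]`.

Two molecules stand on the left. In the alcohol `COC[CH2:4][OH:8]`, C4 is a methylene carbon. It bears O8, which carries H8; it also bears two hydrogens, one of them H4, and a neighbouring methylene carbon that carries a methoxy group. In the aldehyde `CC(C)[CH:7]=[O:3]`, C7 is the carbonyl carbon. It bears one hydrogen and an isopropyl group, and it is joined to O3 by a double bond.

The step drawn here, read from left to right, is an uncatalysed transfer of two hydrogens from an alcohol to a carbonyl group.

Which hydrogens take part? There are two, and both come from the alcohol: H4 on C4 and H8 on O8. The hydrogen that C7 already bears has no part in the change, and neither has the unnamed hydrogen on C4.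

Which bonds break, and which form? Two bonds break, H4-C4 and O8-H8. Two bonds form, H4-C7 and H8-O3. The carbon-bound hydrogen of the alcohol thus ends on the carbon of the carbonyl group, and the oxygen-bound hydrogen ends on its oxygen.

What becomes of the two carbon-oxygen bonds? C4-O8 rises to a double bond, and C7-O3 drops to a single bond.

What stays as drawn? The methoxy group, the methylene carbon beside C4 and the isopropyl group appear unchanged on both sides. No carbon-carbon bond forms or breaks, and no atom carries a formal charge on either side.

What is new on the right? A new aldehyde, `COC[CH:4]=[O:8]`, has its carbonyl group at C4, and a new alcohol, `CC(C)[CH2:7][OH:3]`, has its hydroxyl group at O3 on C7.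

Both barriers count from the separated molecules, at B3LYP-D3(BJ)/def2-SVP, with geometries and harmonic frequencies of that level, as ideal gases at 298.15 K and 1 atm each; in this class two molecules meet at the saddle point.

A Gibbs free energy of activation adds to the electronic barrier the changes in zero-point energy, thermal enthalpy and, times minus the temperature, entropy.

In electronic energy 20.5 kcal/mol, in free energy 29.5 kcal/mol: this reaction's correction comes to +9.0 kcal/mol.

Two molecules become one unit at the saddle point, so free motion turns into vibration: the entropy term alone comes to +12.6 kcal/mol.

Four in five of 91 counted reactions of the class show a correction from +8.9 kcal/mol to +10.4 kcal/mol, median +9.7 kcal/mol; here it lies inside that range.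

Among these reactions a correction of +9.7 kcal/mol brought the electronic barrier to the one in free energy, within a margin of 0.8 kcal/mol, in at least four cases in five.

20.5 kcal/mol plus 9.7 kcal/mol makes 30.2 kcal/mol; computed: 29.5 kcal/mol; the gap, 0.7 kcal/mol, lies inside the margin. B3LYP-D3(BJ)/def2-SVP puts this step's electronic barrier too low: on the same geometries ωB97M-V/def2-TZVP gives 29.1 kcal/mol.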